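`CC[C:6]#[N+:3][O-:9].CO/[CH:1]=[CH:7]/C=O`

Five atoms carry all the change at the saddle point: C6, N3 and O9 of `CC[C:6]#[N+:3][O-:9]`, and C1 and C7 of `CO/[CH:1]=[CH:7]/C=O`. In the first molecule an ethyl group sits on C6, C6 is drawn with a triple bond to N3, and N3 holds a formal positive charge next to the negative O9. In the second molecule C1 bears the methoxy group and C7 bears the aldehyde group, with a double bond between them. With labels, the step reads `CC[C:6]#[N+:3][O-:9].CO/[CH:1]=[CH:7]/C=O>>CC[C:6]1=[N:3][O:9][C@H:1](OC)[C@H:7]1C=O`.

Two bonds form. C6-C7 is a new bond between two carbons, and O9-C1 is a new bond that places the oxygen on the carbon already carrying the methoxy group. Within the old skeleton, C6-N3 drops to a double bond and C7-C1 drops to a single bond. The product `CCC1=NO[C@H](OC)[C@H]1C=O` is drawn with the ethyl group on the carbon-nitrogen double bond and the aldehyde group on the neighbouring ring carbon.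

For someone planning to use this ring closure, the practical questions are plain. How high is the climb to the saddle point? How much energy comes back on the product side? And how far does the quoted barrier depend on the level named beside it?

A convention is needed before any energy: barriers are counted from the separated molecules; unless something else is named they are given in electronic energy, in the gas phase, at B3LYP-D3(BJ)/def2-SVP. The saddle point and the minima on both sides were optimised there, and every other level is a single point on those structures. At the geometry's own level the calculation finds a 6.2 kcal/mol barrier in electronic energy above the separated molecules at B3LYP-D3(BJ)/def2-SVP in the gas phase. On the product side it returns a reaction energy of -36.8 kcal/mol in electronic energy between the separate, relaxed molecules of the two sides at B3LYP-D3(BJ)/def2-SVP in the gas phase.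

What comes out when the dispersion-corrected name is exchanged for the plain one? The result is a 13.2 kcal/mol barrier in electronic energy above the separated molecules at B3LYP/def2-SVP//B3LYP-D3(BJ)/def2-SVP in the gas phase, and in electronic energy in the gas phase, the change from B3LYP-D3(BJ)/def2-SVP to B3LYP/def2-SVP//B3LYP-D3(BJ)/def2-SVP raises the barrier, counted from the separated molecules, by 7.0 kcal/mol. The reaction energy there is a reaction energy of -30.4 kcal/mol in electronic energy between the separate, relaxed molecules of the two sides at B3LYP/def2-SVP//B3LYP-D3(BJ)/def2-SVP in the gas phase.

Next in the list is a 6.5 kcal/mol barrier in electronic energy above the separated molecules at PBE0-D3(BJ)/def2-SVP//B3LYP-D3(BJ)/def2-SVP in the gas phase; in electronic energy in the gas phase, the change from B3LYP-D3(BJ)/def2-SVP to PBE0-D3(BJ)/def2-SVP//B3LYP-D3(BJ)/def2-SVP moves the barrier, counted from the separated molecules, by 0.3 kcal/mol, which counts as about the same. Keeping that name and taking its other basis set, in electronic energy in the gas phase, the change from B3LYP-D3(BJ)/def2-SVP to PBE0-D3(BJ)/def2-TZVP//B3LYP-D3(BJ)/def2-SVP raises the barrier, counted from the separated molecules, by 2.8 kcal/mol.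

Then comes the range-separated entry, where in electronic energy in the gas phase, the change from B3LYP-D3(BJ)/def2-SVP to ωB97X-D/def2-SVP//B3LYP-D3(BJ)/def2-SVP raises the barrier, counted from the separated molecules, by 3.8 kcal/mol.

The remaining level yields an 11.1 kcal/mol barrier in electronic energy above the separated molecules at M06-2X/6-311+G(d,p)//B3LYP-D3(BJ)/def2-SVP in the gas phase, and in electronic energy in the gas phase, the change from B3LYP-D3(BJ)/def2-SVP to M06-2X/6-311+G(d,p)//B3LYP-D3(BJ)/def2-SVP raises the barrier, counted from the separated molecules, by 4.9 kcal/mol. Outside that comparison, ωB97M-V/def2-TZVP, which benchmarks usually find more accurate, gives this step a reaction energy of -44.8 kcal/mol on the same geometries. ωB97M-V/def2-TZVP also gives this step a barrier of 10.3 kcal/mol, though there it is not clearly the better level.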